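What has to happen in this step, `c1([c:6]c(CC(C)C)[nH]c(c1-c1ccccc1)=O)OC[CH:3]=[CH2:8]>>c1cc(ccc1)-c1c(=O)[nH]c(CC(C)C)[c:6]2c1OC[CH:3][CH2:8]2`, and what does it cost?

Let us take the bonds as drawn. C8-C6 has to form, and C8-C3 turns into a single bond. As drawn, no bond breaks. The change drawn is a closure of a six-membered ring by an aryl radical at an allyl group.

Now look at what sits around those atoms. C6 is a ring carbon with no hydrogen on it, drawn as the radical centre. One neighbour of C6 carries the isobutyl group, and the other carries the oxygen that holds the allyl group. C8 is the methylene end of the allyl group, and C3 is its inner carbon, one methylene away from that oxygen. In the product, C3 is drawn as the radical centre, and C8 is a ring methylene bonded to both C6 and C3.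

Two questions open up. How close do C8 and C6 come at the transition state? And how far has C8-C3 stretched there?

For the allyl double bond, the computation yields C8-C3 of length 1.32 Å at the path's start. Next comes a C8-C6 distance of 2.33 Å at the transition state, alongside a C8-C3 distance of 1.34 Å at the transition state. In the new ring, the optimised structure shows C8-C6 at 1.51 Å at the path's product end and a C8-C3 distance of 1.49 Å at the product end of the path.

Now the energy: how high is the climb, and where does the step finish? Before any energy, you need the setting: gas-phase electronic energy, with barriers measured from the minimum on the reactant side. The energies and structures were computed with a neural network potential, OrbMol v2. For this step, the computation finds a barrier of 8.0 kcal/mol. The step finishes with a reaction energy of -38.3 kcal/mol, from one end of the path to the other. The path was traced from a single starting conformer. The potential imitates ωB97M-V with def2-TZVPD.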